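Start with what sits on the reacting atoms. In `C[C:2](C)=[N+:5]=[N-:6]` the carbon C2 carries two methyl groups and is joined to N5, which bears the formal positive charge; the terminal nitrogen N6 bears the negative one. In `C[C:3](CO)=[CH2:4]` the alkene carbon C3 holds a methyl group and a hydroxymethyl group, while C4 is a plain methylene end. The product `C[C:2]1(C)[N:5]=[N:6][C@@:3](C)(CO)[CH2:4]1` is a five-membered ring as drawn. To get there, C2-C4 forms and N6-C3 forms. The double bond C2-N5 drops to a single bond, and so does C4-C3. The dimethyl carbon ends up next to the methylene, and the nitrogen end is attached to the carbon that carries methyl and hydroxymethyl, which becomes a stereocentre.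

How high is the barrier for this ring closure, and how much does the answer depend on the level named beside it? One convention before any number: barriers are counted from the separated molecules; unless something else is named they are given in electronic energy, in the gas phase, at B3LYP-D3(BJ)/def2-SVP. The saddle point and the minima on both sides were optimised at that level, and every other level is a single point on those geometries.

For the geometry's own level the calculation finds a 7.2 kcal/mol barrier in electronic energy above the separated molecules at B3LYP-D3(BJ)/def2-SVP in the gas phase. The step ends with a reaction energy in electronic energy between the separate, relaxed molecules of the two sides at B3LYP-D3(BJ)/def2-SVP in the gas phase that comes to -39.3 kcal/mol.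

What does the dispersion term contribute? Here, at B3LYP-D3(BJ)/def2-SVP, in electronic energy, the D3(BJ) dispersion term lowers the barrier, counted from the separated molecules, by 8.6 kcal/mol. With that term left out, the result is a 15.8 kcal/mol barrier in electronic energy above the separated molecules at B3LYP/def2-SVP//B3LYP-D3(BJ)/def2-SVP in the gas phase, alongside a reaction energy in electronic energy between the separate, relaxed molecules of the two sides at B3LYP/def2-SVP//B3LYP-D3(BJ)/def2-SVP in the gas phase that comes to -31.0 kcal/mol.

Next, the same uncorrected functional with the other basis set. This single point yields a 14.8 kcal/mol barrier in electronic energy above the separated molecules at B3LYP/6-31G(d)//B3LYP-D3(BJ)/def2-SVP in the gas phase. Against the starting level, going from B3LYP-D3(BJ)/def2-SVP to B3LYP/6-31G(d)//B3LYP-D3(BJ)/def2-SVP, in electronic energy in the gas phase, raises the barrier, counted from the separated molecules, by 7.6 kcal/mol.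

Then a different functional and basis set. The computed value is a 10.2 kcal/mol barrier in electronic energy above the separated molecules at M06-2X/6-311+G(d,p)//B3LYP-D3(BJ)/def2-SVP in the gas phase, and going from B3LYP-D3(BJ)/def2-SVP to M06-2X/6-311+G(d,p)//B3LYP-D3(BJ)/def2-SVP, in electronic energy in the gas phase, raises the barrier, counted from the separated molecules, by 3.1 kcal/mol. The ring closure here comes with a reaction energy in electronic energy between the separate, relaxed molecules of the two sides at M06-2X/6-311+G(d,p)//B3LYP-D3(BJ)/def2-SVP in the gas phase that comes to -45.4 kcal/mol.

One level remains, and it returns a 13.6 kcal/mol barrier in electronic energy above the separated molecules at ωB97X-D/def2-TZVP//B3LYP-D3(BJ)/def2-SVP in the gas phase. It also has a reaction energy in electronic energy between the separate, relaxed molecules of the two sides at ωB97X-D/def2-TZVP//B3LYP-D3(BJ)/def2-SVP in the gas phase that comes to -42.4 kcal/mol. As for the shift, going from B3LYP-D3(BJ)/def2-SVP to ωB97X-D/def2-TZVP//B3LYP-D3(BJ)/def2-SVP, in electronic energy in the gas phase, raises the barrier, counted from the separated molecules, by 6.5 kcal/mol.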